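`C/[N+:1]([CH2-:2])=[CH:5]/C#N.O=[N+]([O-])[CH:8]=[CH2:7]`

Which bonds have to be made and broken between C2, C5, C7 and C8 in this reaction: `C/[N+:1]([CH2-:2])=[CH:5]/C#N.O=[N+]([O-])[CH:8]=[CH2:7]>>C[N:1]1[CH2:2][CH2:7][C@@H:8]([N+](=O)[O-])[C@@H:5]1C#N`? The step drawn here, read from left to right, is a 1,3-dipolar cycloaddition of an azomethine ylide to an alkene. Two bonds form, C5-C8 and C2-C7, and you can find them by joining the ends of one reactant to the ends of the other. Does anything break? Go through the connections and you will see that every atom of the two reactants keeps its neighbours, so no link between atoms is lost. What does change in the drawing is the double bond of the alkene and that of the ylide: C8-C7 drops to a single bond, and so does N1-C5.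

Now, what are you looking at on the left? One reactant is the ylide `[CH2-:2]/[N+:1](C)=[CH:5]\C#N`. Read it along its chain of three atoms, C2, N1 and C5. The formal positive charge stands on N1, which also carries a methyl group. The formal negative charge stands on C2, a methylene end with two hydrogens. C5 carries one hydrogen and a cyano group.

And the other reactant? It is the alkene `[CH2:7]=[CH:8][N+](=O)[O-]`, with two carbons. C7 is a methylene end, and C8 carries one hydrogen and a nitro group.

So what sits at the four carbons that get new partners? Two of them carry only hydrogens, and two carry a group. Now pair them as the drawing does. C2-C7 joins the two methylene ends. C5-C8 joins the carbon with the cyano group to the carbon with the nitro group.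

What comes out on the right? The product is `C[N:1]1[CH2:2][CH2:7][C@@H:8]([N+](=O)[O-])[C@@H:5]1C#N`, drawn with a five-membered ring, which you can walk round as N1, C2, C7, C8 and C5. The methyl group is still on N1, the cyano group on C5 and the nitro group on C8, so the two groups now stand on neighbouring ring carbons. C5 and C8 are both drawn as stereocentres. The saddle point between these structures has the endo shape.

At B3LYP-D3(BJ)/def2-SVP in the gas phase: electronic energies, counted from the complex of the two partners; a bond's progress is the share made of its change in Wiberg bond order between the path's two ends. The step has a barrier of 1.7 kcal/mol and a reaction energy of -42.7 kcal/mol. The saddle point has C5-C8 at 2.65 Å (bond order 0.15) and C2-C7 at 2.29 Å (bond order 0.32). At the saddle point the two forming bonds have come 19% of their way on the mean; its class, 258 steps computed alike, has a median of 27%, with eight of ten from 20% to 30%: this step lies at the lower edge of that span, within a point of its end. Cut in two at their median reaction energy, -43.0 kcal/mol, these steps stand so: the more downhill half has its saddle points at a median of 26%, the other half at 27%: within a point of each other: in this class the two halves do not part; this step is of the less downhill half. Beside two other classes computed alike, from the most downhill on, each with its median reaction energy and the median of how far the bonds have come at its saddle points: this step's class, 258 steps: -43.0 kcal/mol, 27%; a [2+2] cycloaddition of two ketenes to a 4-alkylidene beta-lactone (the diketene type), 251 steps: -30.8 kcal/mol, 33%; a [2+2] cycloreversion of a cyclobutanone to a ketene and an alkene, 32 steps: +22.7 kcal/mol, 52%. In this step's class the bonds have come within 7 points of the class's median in eight of ten or more of the steps: so much to allow for on a next step of the class. For steps of this kind the more reliable ωB97M-V/def2-TZVP puts the reaction energy about 9 kcal/mol lower than B3LYP-D3(BJ)/def2-SVP does, which would make it about -52 kcal/mol for this step. At ωB97M-V/def2-TZVP the median reaction energy for this step's class would be about -52 kcal/mol in place of -43.0 kcal/mol.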